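`C[C@@H]1[C@@H](C)[C@H:1]2[CH:2]=[CH:9][C@@H:7]1[N:8]=[N:6]2>>C[C@@H]1[C@@H](C)[CH:1]=[CH:2][CH:9]=[CH:7]1.[N:8]#[N:6]`

`C[C@@H]1[C@@H](CO)[C@H:1]2[CH:2]=[CH:9][C@@H:7]1[N:8]=[N:6]2>>C[C@@H]1[C@@H](CO)[CH:1]=[CH:2][CH:9]=[CH:7]1.[N:8]#[N:6]`

The two reactions drawn here belong to one class: read from left to right, each is a retro-Diels-Alder loss of dinitrogen from the bridged adduct of an azine and an alkene or allene.

The single change between the two structures is one substituent: the methyl member carries a methyl group at the position where the hydroxymethyl member carries a hydroxymethyl group. Each reactant is a bicyclic molecule in which three bridges of two atoms each link the bridgehead carbons C1 and C7. One bridge consists of N6 and N8, joined by a double bond; a second consists of C2 and C9, also joined by a double bond; the third consists of two saturated, unlabelled carbons. The saturated carbon bonded to C7 bears a methyl group in both members. The saturated carbon bonded to C1 bears the group that is changed, which places that group on a carbon next to a reacting atom. The same bonds change in both reactions. C7-N8 and N6-C1 break, and no bond forms between atoms that were unlinked. N8-N6 becomes a triple bond, C7-C9 and C1-C2 each rise to a double bond, and C2-C9 drops to a single bond. The products are dinitrogen and a cyclohexadiene, a six-membered carbon ring with two conjugated double bonds, whose two neighbouring saturated carbons keep their substituents.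

At 1.0 kcal/mol or less a gap counts as too close to call; the kind of energy and the medium stay the same throughout: electronic energy, in the gas phase; the two barriers have the same kind of zero: the reactant at its lowest located minimum; the geometries come from B3LYP-D3(BJ)/def2-SVP for both levels.

At B3LYP-D3(BJ)/def2-SVP one finds a barrier of 6.8 kcal/mol for the methyl member and of 8.0 kcal/mol for the hydroxymethyl member: the methyl member has the lower barrier, by 1.2 kcal/mol.

The methyl member comes to a barrier of 5.5 kcal/mol at B3LYP-D3(BJ)/def2-TZVP, the hydroxymethyl member to one of 6.0 kcal/mol: 0.5 kcal/mol apart, and so too close to call.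

From B3LYP-D3(BJ)/def2-SVP to B3LYP-D3(BJ)/def2-TZVP the methyl member's barrier moves by -1.3 kcal/mol and the hydroxymethyl member's by -2.0 kcal/mol; the gap, the hydroxymethyl member's barrier less the methyl member's, goes from +1.2 kcal/mol to +0.5 kcal/mol: a move of 0.7 kcal/mol.

Among 416 counted pairs that 385 reactions of the class form, 1.3 kcal/mol is the median size of a barrier's move and 0.1 kcal/mol that of a gap's; eight of ten gaps move by 0.3 kcal/mol or less; the order that is called at B3LYP-D3(BJ)/def2-SVP, in 71 pairs, stands at B3LYP-D3(BJ)/def2-TZVP in 55, is turned round in none and is too close to call in 16; this pair is one of those counted.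

When a further pair of the class is taken up, the gap at B3LYP-D3(BJ)/def2-SVP carries over to B3LYP-D3(BJ)/def2-TZVP as it is, within 0.3 kcal/mol in eight cases of ten; against a gap's 0.1 kcal/mol, a barrier's own median move is 1.3 kcal/mol: twice as much or more; these numbers leave aside how near either level comes to the truth.

This pair's gap moves by 0.7 kcal/mol, beyond the allowance of 0.3 kcal/mol; the pair's order, called at B3LYP-D3(BJ)/def2-SVP, comes too close to call at B3LYP-D3(BJ)/def2-TZVP.

How often such an estimate holds was counted on some computed cases of the class; for further cases it may hold less often.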